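Question: how far does the barrier of this ring closure differ from level to level when the geometries stay fixed?

The step is `CO[C:1](CCC/[CH:8]=[CH:4]/[CH:5]=[CH2:2])=[CH2:7]>>CO[C@@:1]12CCC[C@@H:8]1[CH:4]=[CH:5][CH2:2][CH2:7]2`. C1 carries a methoxy group and is joined by a double bond to C7, a methylene end. A chain of three methylene groups links C1 to C8. C8 is one terminus of the diene C8, C4, C5, C2, and it bears that chain. C4 and C5 are the inner carbons of the diene, and C2 is its other methylene end. Two bonds must form. C2-C7 forms, and C8-C1 forms. C5-C4 rises to a double bond. C2-C5 drops to a single bond, C4-C8 drops to a single bond, and C7-C1 drops to a single bond. The product `CO[C@:1]12[CH2:7][CH2:2][CH:5]=[CH:4][C@H:8]1CCC2` has a six-membered ring of C1, C7, C2, C5, C4 and C8, fused to a five-membered ring that holds the three-carbon chain, and the methoxy group stays on C1.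

The shape of the transition state is cis. The saddle point and the minima on both sides were optimised at B3LYP-D3(BJ)/def2-SVP, and every other level is a single point on those geometries. What barrier does each level give? What reaction energy does each give? How far does each barrier lie from the one at the level of the geometries?

Barriers are counted from the reactant at its lowest located minimum; unless something else is named they are given in electronic energy, in the gas phase, at B3LYP-D3(BJ)/def2-SVP. The reference for all that comes next is a barrier of 26.8 kcal/mol in electronic energy above the reactant at its lowest located minimum at B3LYP-D3(BJ)/def2-SVP in the gas phase. Among the single points, the calculation gives a barrier of 32.1 kcal/mol in electronic energy above the reactant at its lowest located minimum at B3LYP/6-31G(d)//B3LYP-D3(BJ)/def2-SVP in the gas phase. The next single point comes to a barrier of 29.8 kcal/mol in electronic energy above the reactant at its lowest located minimum at M06-2X/6-311+G(d,p)//B3LYP-D3(BJ)/def2-SVP in the gas phase. Then comes a barrier of 25.9 kcal/mol in electronic energy above the reactant at its lowest located minimum at PBE0-D3(BJ)/def2-TZVP//B3LYP-D3(BJ)/def2-SVP in the gas phase. The fourth single point yields a barrier of 30.2 kcal/mol in electronic energy above the reactant at its lowest located minimum at ωB97X-D/def2-SVP//B3LYP-D3(BJ)/def2-SVP in the gas phase. The fifth yields a barrier of 32.0 kcal/mol in electronic energy above the reactant at its lowest located minimum at ωB97X-D/6-311+G(d,p)//B3LYP-D3(BJ)/def2-SVP in the gas phase.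

Now the reaction energies. With both new bonds in place, the balance of the step stands at a reaction energy of -27.8 kcal/mol in electronic energy between the separate, relaxed molecules of the two sides at B3LYP-D3(BJ)/def2-SVP in the gas phase. Taking the single points in the same order, the first comes to a reaction energy of -23.8 kcal/mol in electronic energy between the separate, relaxed molecules of the two sides at B3LYP/6-31G(d)//B3LYP-D3(BJ)/def2-SVP in the gas phase. Next stands a reaction energy of -31.4 kcal/mol in electronic energy between the separate, relaxed molecules of the two sides at M06-2X/6-311+G(d,p)//B3LYP-D3(BJ)/def2-SVP in the gas phase. The third is a reaction energy of -34.2 kcal/mol in electronic energy between the separate, relaxed molecules of the two sides at PBE0-D3(BJ)/def2-TZVP//B3LYP-D3(BJ)/def2-SVP in the gas phase. The fourth is a reaction energy of -36.3 kcal/mol in electronic energy between the separate, relaxed molecules of the two sides at ωB97X-D/def2-SVP//B3LYP-D3(BJ)/def2-SVP in the gas phase. The fifth is a reaction energy of -32.9 kcal/mol in electronic energy between the separate, relaxed molecules of the two sides at ωB97X-D/6-311+G(d,p)//B3LYP-D3(BJ)/def2-SVP in the gas phase.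

That leaves the distance of each barrier from the reference, in the same order. To begin with, set against B3LYP-D3(BJ)/def2-SVP, B3LYP/6-31G(d)//B3LYP-D3(BJ)/def2-SVP raises the barrier, counted from the reactant at its lowest located minimum, by 5.3 kcal/mol, both in electronic energy in the gas phase. For the second single point, set against B3LYP-D3(BJ)/def2-SVP, M06-2X/6-311+G(d,p)//B3LYP-D3(BJ)/def2-SVP raises the barrier, counted from the reactant at its lowest located minimum, by 2.9 kcal/mol, both in electronic energy in the gas phase. For the third, set against B3LYP-D3(BJ)/def2-SVP, PBE0-D3(BJ)/def2-TZVP//B3LYP-D3(BJ)/def2-SVP moves the barrier, counted from the reactant at its lowest located minimum, by 0.9 kcal/mol, which counts as about the same, both in electronic energy in the gas phase. For the fourth, set against B3LYP-D3(BJ)/def2-SVP, ωB97X-D/def2-SVP//B3LYP-D3(BJ)/def2-SVP raises the barrier, counted from the reactant at its lowest located minimum, by 3.4 kcal/mol, both in electronic energy in the gas phase. Finally, set against B3LYP-D3(BJ)/def2-SVP, ωB97X-D/6-311+G(d,p)//B3LYP-D3(BJ)/def2-SVP raises the barrier, counted from the reactant at its lowest located minimum, by 5.2 kcal/mol, both in electronic energy in the gas phase.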